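In `Clc1ccccc1C[C:1]#[CH:2].C1CO[BH:7]O1>>Clc1ccccc1C/[CH:1]=[CH:2]/[B:7]1OCCO1` I have to make C2-B7 and C1-H7, and I have to break B7-H7. That is two bonds formed and one broken. I read the structures. C2 is the terminal alkyne carbon. C1 carries the methylene group that links to the chlorinated benzene ring. B7 carries H7 and two ring oxygens. The borane is a five-membered ring of one boron, two oxygens and two carbons. In the drawn product boron stands on C2 and the former H7 stands on C1. C2-C1 is drawn triple on the left and double on the right.

The step drawn here, read from left to right, is a hydroboration of an alkyne by a free monomeric borane, boron and hydrogen adding to one side over four centres.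

Now I fix my structures. The saddle point and the minima on both sides are optimised at B3LYP-D3(BJ)/def2-SVP. Every other level I use is a single point on those structures. How high is the barrier at the level of the geometry? What is the reaction energy there? How far does each number differ from level to level?

Unless something else is named, barriers are counted from the separated molecules and given in electronic energy, in the gas phase, at B3LYP-D3(BJ)/def2-SVP.

I start with the level of the geometry. The calculation gives a 31.3 kcal/mol barrier in electronic energy above the separated molecules at B3LYP-D3(BJ)/def2-SVP in the gas phase. For the step as a whole I write down a reaction energy of -52.8 kcal/mol in electronic energy between the separate, relaxed molecules of the two sides at B3LYP-D3(BJ)/def2-SVP in the gas phase.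

I keep the structures and swap the basis set. What does the barrier come to now? That single point yields a 33.4 kcal/mol barrier in electronic energy above the separated molecules at B3LYP-D3(BJ)/6-31G(d)//B3LYP-D3(BJ)/def2-SVP in the gas phase. The step then carries a reaction energy of -52.5 kcal/mol in electronic energy between the separate, relaxed molecules of the two sides at B3LYP-D3(BJ)/6-31G(d)//B3LYP-D3(BJ)/def2-SVP in the gas phase. I note the shift. From B3LYP-D3(BJ)/def2-SVP to B3LYP-D3(BJ)/6-31G(d)//B3LYP-D3(BJ)/def2-SVP the barrier, counted from the separated molecules, rises by 2.1 kcal/mol; both barriers are in electronic energy in the gas phase.

Next, one functional after another. I stay with that basis set. What is the barrier here? I get a 39.4 kcal/mol barrier in electronic energy above the separated molecules at B3LYP/6-31G(d)//B3LYP-D3(BJ)/def2-SVP in the gas phase. Beside it I set a reaction energy of -48.0 kcal/mol in electronic energy between the separate, relaxed molecules of the two sides at B3LYP/6-31G(d)//B3LYP-D3(BJ)/def2-SVP in the gas phase. From B3LYP-D3(BJ)/def2-SVP to B3LYP/6-31G(d)//B3LYP-D3(BJ)/def2-SVP the barrier, counted from the separated molecules, rises by 8.1 kcal/mol; both barriers are in electronic energy in the gas phase.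

Two levels remain, and they share one basis set. I take the first of them now. How high is the barrier? This single point brings a 34.0 kcal/mol barrier in electronic energy above the separated molecules at M06-2X/6-311+G(d,p)//B3LYP-D3(BJ)/def2-SVP in the gas phase. With it goes a reaction energy of -48.2 kcal/mol in electronic energy between the separate, relaxed molecules of the two sides at M06-2X/6-311+G(d,p)//B3LYP-D3(BJ)/def2-SVP in the gas phase. From B3LYP-D3(BJ)/def2-SVP to M06-2X/6-311+G(d,p)//B3LYP-D3(BJ)/def2-SVP the barrier, counted from the separated molecules, rises by 2.7 kcal/mol; both barriers are in electronic energy in the gas phase.

Now the other one. Same structures, same question. Here I find a 33.2 kcal/mol barrier in electronic energy above the separated molecules at ωB97X-D/6-311+G(d,p)//B3LYP-D3(BJ)/def2-SVP in the gas phase. The two sides stand apart by a reaction energy of -51.2 kcal/mol in electronic energy between the separate, relaxed molecules of the two sides at ωB97X-D/6-311+G(d,p)//B3LYP-D3(BJ)/def2-SVP in the gas phase. From B3LYP-D3(BJ)/def2-SVP to ωB97X-D/6-311+G(d,p)//B3LYP-D3(BJ)/def2-SVP the barrier, counted from the separated molecules, rises by 1.9 kcal/mol; both barriers are in electronic energy in the gas phase.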